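Could you take me through this step, atom by atom, and tell me what to allow for on its barrier?

Start with what sits at the reacting atoms in the reaction as drawn: `N#Cc1cccc([C@@:7]23[CH:5]=[CH:9][C@@H:3]([CH:1]=[CH:6]2)[CH2:4][CH2:10]3)c1>>N#Cc1cccc(-[c:7]2[cH:5][cH:9][cH:3][cH:1][cH:6]2)c1.[CH2:4]=[CH2:10]`.

As drawn, from left to right, this step is a retro-Diels-Alder loss of an alkene from a bicyclooctadiene to an arene.

The reactant, `N#Cc1cccc([C@:7]23[CH:6]=[CH:1][C@H:3]([CH:9]=[CH:5]2)[CH2:4][CH2:10]3)c1`, is a bicyclic frame with two bridgehead carbons, C7 and C3, joined by three two-carbon bridges. C7 bears an aryl ring, a benzene ring with a cyano group meta to the frame. C3 bears one hydrogen. Two of the bridges are unsaturated: C7 is bonded to C5, C5-C9 is a double bond, and C9 is bonded to C3; C7 is also bonded to C6, C1-C6 is a double bond, and C1 is bonded to C3. Each of these four alkene carbons carries one hydrogen and no other group. The third bridge is saturated: C10 and C4 are methylene carbons, with C10 bonded to C7 and C4 bonded to C3.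

Two bonds break, C7-C10 and C3-C4, and these are the two that tie the saturated bridge to the bridgeheads. That bridge leaves as ethene, `[CH2:4]=[CH2:10]`, and C4-C10 rises to a double bond. In what remains, C7-C5, C7-C6, C9-C3 and C3-C1, all single as drawn in the reactant, gain double-bond character. C5-C9 and C1-C6, drawn double in the reactant, drop to benzene ring bonds.

New in the product, `N#Cc1cccc(-[c:7]2[cH:5][cH:9][cH:3][cH:1][cH:6]2)c1`, is a second six-membered benzene ring. C7 now bears the cyano-substituted aryl ring, and C3 keeps its hydrogen.

Electronic energies in the gas phase, barriers from the reactant at its lowest located minimum; both levels on geometries from B3LYP-D3(BJ)/def2-SVP.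

-0.8 kcal/mol: by so much this step's barrier moves from B3LYP/def2-SVP, 27.5 kcal/mol, to B3LYP-D3(BJ)/def2-SVP, 26.7 kcal/mol.

For that change the class's median is -1.1 kcal/mol over 112 steps computed alike; eight of ten lie between -1.5 kcal/mol and -0.8 kcal/mol; this step lies at the upper edge of that span.

What to allow for on a next step of this class computed alike: 0.4 kcal/mol around the barrier at B3LYP/def2-SVP with the class's median added, as in eight of ten or more of these steps.

This step's own sum, 26.4 kcal/mol, misses its barrier at B3LYP-D3(BJ)/def2-SVP by 0.3 kcal/mol: within the allowance; without the median added the miss is 0.8 kcal/mol; this step is itself among the 112 steps counted.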